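`Br[c:6]1[cH:9][cH:7]o[cH:8]1.O=C/[CH:4]=[CH:1]/C(F)(F)F>>O=C[C@@H:4]1[C@H:8]2O[C@H:7]([CH:9]=[C:6]2Br)[C@H:1]1C(F)(F)F`

`Br[c:6]1[cH:9][cH:7]o[cH:8]1.O=C/[CH:4]=[CH:1]/Cl>>O=C[C@H:4]1[C@@H:8]2O[C@@H:7]([CH:9]=[C:6]2Br)[C@@H:1]1Cl`

Read from left to right, both reactions drawn here are of one class: each is a Diels-Alder reaction.

Both reactions, the trifluoromethyl member and the chloro member, start from the same furan, a five-membered ring of four carbons and one oxygen, with a bromine on C6. The two ring carbons beside the oxygen, C7 and C8, are the ends of the diene; C9 and C6 are its inner carbons. The partner in each case is an aldehyde whose carbon-carbon double bond, C1-C4, carries the formyl group on C4. Two new bonds form, C7-C1 and C8-C4, and nothing leaves either molecule. C1-C4 drops to a single bond, as do C7-C9 and C6-C8, while C9-C6 rises to a double bond. The one group that is changed stands on C1: the trifluoromethyl member has a trifluoromethyl group there, the chloro member a chlorine atom. That places it directly on a reacting atom, one end of the new bond C7-C1. Each product is a bridged bicyclic compound: a new six-membered ring of C7, C9, C6, C8, C4 and C1, with the furan oxygen now spanning C7 and C8.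

Gaps of 1.0 kcal/mol or less are left uncalled; either member's barrier starts from the separated molecules; electronic energy and the gas phase hold for every barrier here; the geometries come from B3LYP-D3(BJ)/def2-SVP for both levels. The members are compared by their endo transition states, and the exo ones are left out. The barriers at M06-2X/def2-TZVP are 14.9 kcal/mol for the trifluoromethyl member and 19.7 kcal/mol for the chloro member; between the two lies a gap of 4.8 kcal/mol, the trifluoromethyl member being the lower. The trifluoromethyl member comes to a barrier of 15.0 kcal/mol at ωB97M-V/def2-TZVP, the chloro member to one of 19.5 kcal/mol: the trifluoromethyl member has the lower one, by 4.5 kcal/mol. The barriers move by +0.1 kcal/mol for the trifluoromethyl member and by -0.2 kcal/mol for the chloro member between M06-2X/def2-TZVP and ωB97M-V/def2-TZVP: the gap (the chloro member's barrier less the trifluoromethyl member's) goes from +4.8 kcal/mol to +4.5 kcal/mol and so moves by 0.3 kcal/mol. With 3,577 pairs of 3,821 reactions of this class counted, the median size of a barrier's move is 0.8 kcal/mol, that of a gap's move 0.2 kcal/mol; 0.3 kcal/mol or less holds for eight of ten gaps; counted over the 1,957 pairs whose gap is called at M06-2X/def2-TZVP: the same order at ωB97M-V/def2-TZVP in 1,832, the other order in none, too close to call in 125; this pair is among those counted. Where a further pair of the class comes in, take the gap at M06-2X/def2-TZVP as the estimate of the gap at ωB97M-V/def2-TZVP, usually to within 0.3 kcal/mol; the barriers themselves move at least twice as far: 0.8 kcal/mol in the median against 0.2 kcal/mol; none of these numbers says how accurate either level is. Here the gap moves by 0.3 kcal/mol and so lies within the 0.3 kcal/mol that eight of ten keep; and the order stands: the lower barrier is the trifluoromethyl member's at M06-2X/def2-TZVP and at ωB97M-V/def2-TZVP.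

How often such an estimate holds was counted on some computed cases of the class; for further cases it may hold less often.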